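Which groups sit on the reacting atoms of `C[C:1](N[O:5][CH2:3]C)=[O:9]>>C[C@@:1]1([O:9][CH2:3]C)N[O:5]1`? C1 carries a methyl group and an amide nitrogen, and O5, bonded to that nitrogen, carries an ethyl group through its methylene carbon C3.

The steps of one class all share one pattern of changing bonds between the same elements; in this step two carbon-oxygen bonds form, a carbon-oxygen bond breaks and a carbon-oxygen double bond becomes a single bond; the members are steps that start from one molecule, taken from two public data sets and computed anew. For the class it counts which bonds change and which of them share an atom, nothing else in the molecule; no member has more than 10 non-hydrogen atoms.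

What is the reactant? It is an acetamide whose nitrogen bears a hydrogen and an ethoxy group. C1 is the carbonyl carbon, double-bonded to O9, and O5 is the ethoxy oxygen, set between the nitrogen and C3.

Which bonds change? C3-O5 breaks and C3-O9 forms, which hands the methylene carbon from O5 to O9. C1-O5 forms, and C1-O9 drops to a single bond. At the saddle point the reacting atoms C1, O5, C3 and O9 form a ring of four atoms.

What is new in the product? It holds an oxaziridine ring of three atoms: C1, O5 and the nitrogen. C1 is now a ring carbon bearing the methyl group and O9, and O9 now bears the ethyl group.

Counted from the minimum at the reactant end of the path: electronic energies, gas phase, geometries from B3LYP-D3(BJ)/def2-SVP throughout.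

96.2 kcal/mol at M06-2X/def2-TZVP, 91.9 kcal/mol at ωB97M-V/def2-TZVP: this step's barrier moves by -4.3 kcal/mol between the two. The class's own record, 72 steps computed alike: a median move of -3.0 kcal/mol, eight of ten from -3.9 kcal/mol to -2.4 kcal/mol: this step lies under the lower end of that span. What carries over to a next step computed alike is the barrier at M06-2X/def2-TZVP plus the class's median, with an allowance of 0.9 kcal/mol, as an estimate of the barrier at ωB97M-V/def2-TZVP: eight of ten or more of the counted steps lay inside. If nothing is added, this step's barrier at M06-2X/def2-TZVP is 4.3 kcal/mol off the one at ωB97M-V/def2-TZVP; the sum with the median, 93.2 kcal/mol, is 1.3 kcal/mol off, outside the allowance. This step is itself among the 72 steps counted.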